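`O[C:2]1=[C:7]([NH2:5])C[CH2:8]1`

Two bonds have to break, C8-H8 and N5-H5, and one new bond, H5-H8, forms between the two hydrogen atoms that are set free. The starting molecule `O[C:2]1=[C:7]([NH2:5])C[CH2:8]1` is a four-membered carbon ring that carries an amino group on C7 and a hydroxyl group on C2. The products are `[H]/[N:5]=[C:7]1\C[CH:8]=[C:2]1O` and `[H][H]`.

What happens to the skeleton between the two hydrogen atoms? In the drawn structures C8-C2 rises to a double bond, C2-C7 drops to a single bond, and C7-N5 rises to a double bond. The amine becomes an imine, and the double bond of the ring moves over by one position.

How do the reacting atoms meet? H5 sits on N5 and H8 on C8, and the chain N5, C7, C2, C8 lies between them. At the saddle point the reacting atoms form a ring of six atoms.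

How high is the saddle point, and how does the number depend on the level at which it is evaluated? A convention is needed before any energy is named: the level is B3LYP-D3(BJ)/def2-SVP in the gas phase and the energies are given in electronic energy, unless something else is named; a barrier is counted from the minimum at the reactant end of the path. The saddle point and the minima on both sides were optimised at B3LYP-D3(BJ)/def2-SVP, and every other level is a single point on those structures.

What does the dispersion term do? Here, at B3LYP-D3(BJ)/def2-SVP, in electronic energy, the D3(BJ) dispersion term lowers the barrier, counted from the minimum at the reactant end of the path, by 1.8 kcal/mol.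

What does the step to the other named level do? According to the single points, in electronic energy in the gas phase, the change from B3LYP-D3(BJ)/def2-SVP to M06-2X/def2-TZVP//B3LYP-D3(BJ)/def2-SVP raises the barrier, counted from the minimum at the reactant end of the path, by 5.2 kcal/mol.

Which barriers stand behind these shifts? In the calculation, keeping the structures of the saddle point and of the minima on both sides as B3LYP-D3(BJ)/def2-SVP gave them, the barrier in electronic energy above the minimum at the reactant end of the path in the gas phase is 80.8 kcal/mol at B3LYP-D3(BJ)/def2-SVP, 82.6 kcal/mol at B3LYP/def2-SVP and 86.0 kcal/mol at M06-2X/def2-TZVP.

What separates the two ends of the path? The optimised minima show a reaction energy in electronic energy between the minima at the two ends of the path at B3LYP-D3(BJ)/def2-SVP in the gas phase that comes to 28.4 kcal/mol. Next comes a reaction energy in electronic energy between the minima at the two ends of the path at B3LYP/def2-SVP//B3LYP-D3(BJ)/def2-SVP in the gas phase that comes to 28.4 kcal/mol. The third entry is a reaction energy in electronic energy between the minima at the two ends of the path at M06-2X/def2-TZVP//B3LYP-D3(BJ)/def2-SVP in the gas phase that comes to 28.8 kcal/mol.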